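`[CH:9]#[N+:3][S-:7].C[C:1](C)=[CH:6]C=O>>C[C:1]1(C)[S:7][N:3]=[CH:9][C@H:6]1C=O`

`FC(F)[C:9]#[N+:3][S-:7].C[C:1](C)=[CH:6]C=O>>C[C:1]1(C)[S:7][N:3]=[C:9](C(F)F)[C@H:6]1C=O`

As drawn, from left to right, either reaction is a 1,3-dipolar cycloaddition of a nitrile sulfide to an alkene.

One group separates the two reactions: the hydrogen member has a hydrogen atom where the difluoromethyl member has a difluoromethyl group, and the rest of the two drawings is identical. The nitrile sulfide of each member is a chain of three atoms, with C9 triple-bonded to N3, a positive formal charge on N3 and a negative formal charge on S7. The alkene, the same molecule in both members, is an unsaturated aldehyde: C1 bears two methyl groups, C6 bears one hydrogen and the aldehyde group, and a double bond joins C1 and C6. Two bonds form in each reaction. C9-C6 joins the carbon end of the nitrile sulfide to the alkene carbon that bears the aldehyde group, and S7-C1 joins the sulfur end to the alkene carbon that bears the methyl groups. No bond breaks. C6-C1 drops to a single bond, and C9-N3, triple in the nitrile sulfide, is drawn double in the product. The changed group sits directly on C9, an atom that gains a bond. Each product is a five-membered ring of one sulfur, one nitrogen and three carbon atoms. In that ring, S7 is bonded to N3 and C1, and C6 is drawn as a stereocentre carrying the aldehyde group.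

No structure is optimised anew for either level: the geometries are those of B3LYP-D3(BJ)/def2-SVP; gaps of 1.0 kcal/mol or less are left uncalled; the numbers compared are electronic energies in the gas phase; the zero of both barriers is the separated molecules.

At M06-2X/def2-TZVP the barrier is 8.1 kcal/mol for the hydrogen member and 5.8 kcal/mol for the difluoromethyl member, a gap of 2.3 kcal/mol with the difluoromethyl member as the lower.

For the hydrogen member the barrier at ωB97M-V/def2-TZVP is 7.4 kcal/mol, for the difluoromethyl member it is 4.7 kcal/mol; the gap is 2.7 kcal/mol, and the lower barrier is the difluoromethyl member's.

Between M06-2X/def2-TZVP and ωB97M-V/def2-TZVP the two barriers move by -0.7 kcal/mol (the hydrogen member) and -1.1 kcal/mol (the difluoromethyl member); taken as the difluoromethyl member's barrier less the hydrogen member's, the gap is -2.3 kcal/mol at M06-2X/def2-TZVP and -2.7 kcal/mol at ωB97M-V/def2-TZVP, a move of 0.4 kcal/mol.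

Taking the counted pairs of the class together, 1,039 pairs of 586 reactions, 1.3 kcal/mol is the median size of a barrier's move and 0.3 kcal/mol that of a gap's; eight of ten gaps move by 0.5 kcal/mol or less; of the 696 pairs whose gap is called at M06-2X/def2-TZVP, the order is kept at ωB97M-V/def2-TZVP by 641, turned round by none and too close to call for 55; this pair is among those counted.

Turning to a further pair of the class, the estimate of the gap at ωB97M-V/def2-TZVP is the gap at M06-2X/def2-TZVP, to within 0.5 kcal/mol in eight cases of ten; a single barrier is another matter: its median move, 1.3 kcal/mol, is at least twice the gap's, 0.3 kcal/mol; how true either level is lies outside these numbers.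

The gap of this pair moves by 0.4 kcal/mol, which lies within the 0.5 kcal/mol of eight in ten; the difluoromethyl member has the lower barrier at M06-2X/def2-TZVP and at ωB97M-V/def2-TZVP alike: the order holds.

How often such an estimate holds was counted on some computed cases of the class; for further cases it may hold less often.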